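`C[C@H:7]([O:9]N)[C@@:8](C)(O)[NH2:3]`

Which bonds have to be made and broken among C7, C8, N3 and O9 in `C[C@H:7]([O:9]N)[C@@:8](C)(O)[NH2:3]>>C[C@@H:7]([NH2:3])[C@:8](C)(O)[O:9]N`? What changes in this step is this: a carbon-nitrogen bond forms, a carbon-oxygen bond forms, a carbon-nitrogen bond breaks and a carbon-oxygen bond breaks; the class of this step holds steps that start from one molecule, taken from two public data sets and computed anew, that share one pattern of such changes with it. Membership goes by the changing bonds and by which of them share an atom, not by what else the molecule bears; the largest member has 9 non-hydrogen atoms.

What is the starting molecule? It is a neutral open chain built on two bonded carbons, C7 and C8, each carrying a methyl group, and both drawn with a defined configuration. C7 also bears one hydrogen and O9, and O9 carries a terminal amino group, which makes an aminooxy group on C7. C8 bears a hydroxyl group and N3, itself an amino group, which puts oxygen and nitrogen on one carbon.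

Which atoms change partners? N3 and O9 exchange their carbons. C8-N3 breaks and C7-O9 breaks, while C7-N3 forms and C8-O9 forms.

What links the reacting atoms at the saddle point? C7, O9, C8 and N3 form a ring of four atoms there.

What is new in the product? C7 now carries N3 as its amino group, and C8 carries the aminooxy group through O9 beside its hydroxyl group, which puts two oxygens on one carbon.

Measured from the minimum at the reactant end of the path, the two barriers share one level, B3LYP-D3(BJ)/def2-SVP in the gas phase, which also gave geometries and harmonic frequencies; in this class one molecule passes through the saddle point. The zero-point energy is the vibrational energy left at absolute zero; the saddle point's share less the starting point's is added to the electronic barrier. With zero-point energy the barrier of this step reads 82.5 kcal/mol, in electronic energy 86.7 kcal/mol: they differ by the correction, -4.2 kcal/mol. In the 104 steps counted for this class the median correction is -4.0 kcal/mol, four in five from -4.6 kcal/mol to -2.8 kcal/mol; this step's correction lies inside that range. Taking 4.0 kcal/mol off the electronic barrier of each of these steps gave the one with zero-point energy to within 1.2 kcal/mol in at least four cases in five: the margin to keep. The rule's answer for this step is 82.7 kcal/mol, the calculated barrier 82.5 kcal/mol; they part by 0.2 kcal/mol: inside the margin.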